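`COC[C:9]#[N+:6][S-:1].CC(C)(C)[C:3]#[CH:8]>>COC[c:9]1[n:6][s:1][cH:8][c:3]1C(C)(C)C`

`C[C:9]#[N+:6][S-:1].CC(C)(C)[C:3]#[CH:8]>>CC(C)(C)[c:3]1[c:9](C)[n:6][s:1][cH:8]1`

Read from left to right, both reactions drawn here are of one class: each is a 1,3-dipolar cycloaddition of a nitrile sulfide to an alkyne.

The single change between the two reactions is the group on C9: the methoxymethyl member carries a methoxymethyl group there, a methylene carbon bonded to a methoxy oxygen, and the methyl member carries a methyl group. C9 is a reacting atom, so the changed group stands directly on an atom that gains a bond. In each nitrile sulfide, C9 is triply bonded to N6, and N6, with a formal positive charge, is bonded to S1, with a formal negative charge. The partner in both reactions is tert-butylacetylene, a terminal alkyne whose triple bond joins C3, which bears the tert-butyl group, to C8, which bears a hydrogen. Two bonds form, C9-C3 and S1-C8, and no bond breaks as drawn. Each product is an isothiazole, a neutral five-membered ring of three carbons, one nitrogen and one sulfur. Around the ring the atoms run C9, N6, S1, C8, C3, and C3 is bonded back to C9. The tert-butyl group stays on C3 and the hydrogen on C8, while C9 keeps the methoxymethyl group in the methoxymethyl member and the methyl group in the methyl member.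

At 1.0 kcal/mol or less a gap counts as too close to call; the geometries come from the gas phase for both media; every barrier below is an electronic energy at B3LYP-D3(BJ)/def2-SVP; both members' barriers are counted from the separated molecules. For the methoxymethyl member the barrier in the gas phase is 8.9 kcal/mol, for the methyl member it is 12.2 kcal/mol; the methoxymethyl member's is the lower by 3.3 kcal/mol. The barriers in a conductor-like polarizable continuum model of toluene are 10.8 kcal/mol for the methoxymethyl member and 14.2 kcal/mol for the methyl member: the two lie 3.4 kcal/mol apart, and the methoxymethyl member has the lower barrier. The methoxymethyl member's barrier moves by +1.9 kcal/mol from the gas phase to the conductor-like model of toluene, the methyl member's by +2.0 kcal/mol: the gap (the methyl member's barrier less the methoxymethyl member's) goes from +3.3 kcal/mol to +3.4 kcal/mol and so moves by 0.1 kcal/mol. Taking the counted pairs of the class together, 312 pairs of 247 reactions, a single barrier moves by a median of 1.2 kcal/mol, the gap of a pair by a median of 0.1 kcal/mol, signs left aside; eight of ten gaps keep within 0.3 kcal/mol; 99 of the pairs have a gap that is called in the gas phase: in the conductor-like model of toluene the order is kept in 91 of these, turned round in none and too close to call in 8; the count holds this pair too. Turning to a further pair of the class, the gap in the gas phase carries over to the conductor-like model of toluene as it is, within 0.3 kcal/mol in eight cases of ten; against a gap's 0.1 kcal/mol, a barrier's own median move is 1.2 kcal/mol: twice as much or more; none of these numbers says how accurate the continuum model is. The gap of this pair moves by 0.1 kcal/mol, which lies within the 0.3 kcal/mol of eight in ten; the pair's order holds: the methoxymethyl member has the lower barrier in the gas phase and in the conductor-like model of toluene.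

How often such an estimate holds was counted on some computed cases of the class; for further cases it may hold less often.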